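`CC(=O)O[C:5](=[CH2:7])[CH2:1][Se@@:3](C)=[O:4]>>CC(=O)O[C:5]([CH2:7][O:4][Se:3]C)=[CH2:1]`

`C[Se@@:3]([CH2:1][C:5](c1ncco1)=[CH2:7])=[O:4]>>C[Se:3][O:4][CH2:7][C:5](c1ncco1)=[CH2:1]`

As drawn, from left to right, either reaction is a [2,3]-sigmatropic rearrangement of an allylic sulfoxide or selenoxide (the Mislow-Evans type).

The single change in constitution between the two structures is the group on C5: the acetoxy member carries an acetoxy group, bonded to C5 through its ester oxygen, and the oxazol-2-yl member carries an oxazole ring, bonded to C5 through the ring carbon between nitrogen and oxygen. Everything else is drawn alike, except that Se3 has opposite configurations in the two reactants, which does not affect the barriers. Each reactant is an allylic selenoxide: Se3 bears a methyl group, the oxygen O4 and the methylene carbon C1, and C1 is bonded to C5, which is double-bonded to the terminal methylene carbon C7. In both reactions C7-O4 forms and C1-Se3 breaks. C5-C1 rises to a double bond, C7-C5 drops to a single bond, and Se3-O4 drops to a single bond. At the transition state the reacting atoms C1, Se3, O4, C7 and C5 form a ring of five atoms. The varied group sits on the middle carbon of this allyl unit, next to C1, where a bond breaks, and next to C7, where a bond forms. Each product is the rearranged allyl chain in which O4 links C7 to Se3, and Se3 keeps its methyl group.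

The numbers compared are barriers at B3LYP-D3(BJ)/def2-SVP in the gas phase; a barrier means, for both members, the height above the reactant at its lowest located minimum; one set of geometries, from B3LYP-D3(BJ)/def2-SVP, serves both kinds of energy, and the harmonic frequencies come from there too; a gap is called only where it is larger than 1.0 kcal/mol; a free energy here means 298.15 K and an ideal gas at 1 atm for every molecule.

The acetoxy member comes to a barrier of 11.7 kcal/mol in electronic energy, the oxazol-2-yl member to one of 9.2 kcal/mol: the oxazol-2-yl member has the lower barrier, by 2.5 kcal/mol.

The acetoxy member's barrier stands at 11.0 kcal/mol and the oxazol-2-yl member's at 9.9 kcal/mol in free energy; the gap is 1.1 kcal/mol, and the lower barrier is the oxazol-2-yl member's.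

From electronic energy to free energy the acetoxy member's barrier moves by -0.7 kcal/mol and the oxazol-2-yl member's by +0.7 kcal/mol; the gap between the two, counted as the oxazol-2-yl member's barrier less the acetoxy member's, changes from -2.5 kcal/mol to -1.1 kcal/mol, by 1.4 kcal/mol.

Across 155 counted pairs of 130 reactions in this class, a single barrier moves by a median of 0.3 kcal/mol, the gap of a pair by a median of 0.4 kcal/mol, signs left aside; eight of ten gaps stay within 1.0 kcal/mol; of the 99 pairs whose gap is called in electronic energy, the order in free energy is the same in 86, the reverse in none and too close to call in 13; the class's count takes in this pair too.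

If a further pair of this class is in question, take the gap in electronic energy as the estimate of the gap in free energy, usually to within 1.0 kcal/mol; a barrier's own median move, 0.3 kcal/mol, does not exceed a gap's 0.4 kcal/mol; none of these numbers says how accurate the harmonic treatment is.

For this pair the gap's move is 1.4 kcal/mol: beyond the 1.0 kcal/mol that covers eight cases of ten; and the order stands: the lower barrier is the oxazol-2-yl member's in electronic energy and in free energy.

How often such an estimate holds was counted on some computed cases of the class; for further cases it may hold less often.

With the geometries unchanged, a better level, ωB97M-V/def2-TZVP, gives electronic barriers of 20.4 kcal/mol for the acetoxy member and 16.4 kcal/mol for the oxazol-2-yl member.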